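`[CH:8]#[N+:3][CH2-:4].CN(C)C(=O)[CH:9]=[CH2:1]>>CN(C)C(=O)[C@H:9]1[CH2:4][N:3]=[CH:8][CH2:1]1`

`[CH:8]#[N+:3][CH2-:4].COC(=O)[CH:9]=[CH2:1]>>COC(=O)[C@H:9]1[CH2:4][N:3]=[CH:8][CH2:1]1`

The pair shown is made of two reactions of a single class: each time, from left to right as drawn, a 1,3-dipolar cycloaddition of a nitrile ylide to an alkene.

Same in both: the left-hand side holds two molecules, the nitrile ylide `[CH:8]#[N+:3][CH2-:4]` and an alkene, and the right-hand side holds one. In the ylide, C8 carries one hydrogen and is triply bonded to N3, which has the formal plus charge; N3 is joined to C4, the methylene end with the formal minus charge. The alkene is `CN(C)C(=O)[CH:9]=[CH2:1]` in the dimethylcarbamoyl member and `COC(=O)[CH:9]=[CH2:1]` in the methoxycarbonyl member: a double bond between the terminal carbon C1 and C9. The right-hand side is a five-membered ring of C1, C9, C4, N3 and C8, with both formal charges gone. C8-C1 forms and C4-C9 forms, and these two new bonds close the ring. C1-C9 drops to a single bond, and the carbon-nitrogen triple bond of the ylide stands as a double bond in the ring.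

The one change is the group on C9. In the dimethylcarbamoyl member it is a carbonyl carbon bearing a nitrogen with two methyl groups; in the methoxycarbonyl member, a carbonyl carbon bearing a methoxy oxygen. On the left-hand side that carbonyl carbon sits on the alkene carbon C9, on the right-hand side on the ring carbon C9: each time directly on an atom whose bonds change.

Right-hand side less left-hand side, taken between the separate, relaxed molecules of the two sides: that is either member's reaction energy; the structures of reactants and products were optimised once, at B3LYP-D3(BJ)/def2-SVP, and their harmonic frequencies come from that level too; the reaction energies compared come from the single level B3LYP-D3(BJ)/def2-SVP, for the gas phase; lower means further towards the negative; at 1.0 kcal/mol or less apart, two reaction energies are too close to call; each free energy is that of ideal gases at 1 atm and 298.15 K; two molecules end as one in both reactions: translation and rotation are given up for vibration, a loss of entropy that the free energy counts and the electronic energy does not.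

In electronic energy, -71.6 kcal/mol is computed as the reaction energy of the dimethylcarbamoyl member, -70.2 kcal/mol as that of the methoxycarbonyl member: the dimethylcarbamoyl member is lower in reaction energy by 1.4 kcal/mol.

In free energy the reaction energy of the dimethylcarbamoyl member is -52.6 kcal/mol and that of the methoxycarbonyl member -52.0 kcal/mol: a difference of 0.6 kcal/mol, too close to call.

The difference, the methoxycarbonyl member's reaction energy less the dimethylcarbamoyl member's, is itself a reaction energy: that of a formal exchange, the methoxycarbonyl member's reaction run forwards and the dimethylcarbamoyl member's run backwards.

The step from electronic energy to free energy changes the reaction energy of the dimethylcarbamoyl member by +19.0 kcal/mol and that of the methoxycarbonyl member by +18.2 kcal/mol; that takes the difference from +1.4 kcal/mol to +0.6 kcal/mol: a change of 0.8 kcal/mol.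

In this class, where 328 pairs of 315 reactions are counted, 0.5 kcal/mol is the median size of a difference's change, 19.5 kcal/mol that of a reaction energy's shift; in eight pairs out of ten the change is 0.9 kcal/mol or less; a lower member can be named in electronic energy in 225 pairs: in free energy the same member is lower in 198, the other in none, and the call is too close in 27; this pair was itself counted for the class.

If a pair is a new one of this class, take the difference in free energy to be its value in electronic energy: within 0.9 kcal/mol of that value eight times out of ten; of the 225 ranked pairs the ranking survives in 198; a difference changes by 0.5 kcal/mol in the median, a reaction energy on its own shifts by 19.5 kcal/mol: at least twice as much; the counts compare one setting with the other and give no verdict on the harmonic treatment.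

Carried over unchanged, this pair's difference would be off by 0.8 kcal/mol, within the 0.9 kcal/mol allowed; and a ranking is possible in electronic energy (the dimethylcarbamoyl member lower) but not in free energy.

How often such an estimate holds was counted on some computed cases of the class; for further cases it may hold less often.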